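In `[CH2:1]=[N+:2](C)[N-:5]C(=O)OC`, N5 carries the ester group and a negative charge, while N2 carries a methyl group, a positive charge and a double bond to the methylene carbon C1. In `C[C:8]#[C:9]c1ncco1`, C8 of the triple bond bears a methyl group and C9 bears the oxazole ring. The whole step as drawn is `COC(=O)[N-:5][N+:2](C)=[CH2:1].C[C:8]#[C:9]c1ncco1>>COC(=O)[N:5]1[N:2](C)[CH2:1][C:8](C)=[C:9]1c1ncco1`. The product `COC(=O)[N:5]1[C:9](c2ncco2)=[C:8](C)[CH2:1][N:2]1C` holds a five-membered ring. The new bonds are C1-C8 and N5-C9, while C1-N2 drops to a single bond and C8-C9 drops to a double bond.

The step drawn here, read from left to right, is a 1,3-dipolar cycloaddition of an azomethine imine to an alkyne.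

The forecaster reasoned that the ester group would make the dipole tame. It thought that an alkyne would be a poorer partner than an alkene. It also expected the oxazole next to N5 and the ester group to add a little to the climb. For the overall step, the forecaster expected a release of energy, since two sigma bonds would form at the expense of one alkyne pi bond and the delocalization of the dipole. It reasoned that an alkyne should give back more than an alkene, since the product would keep a double bond.

How high is the climb? Unless something else is named, an energy here is an electronic energy at ωB97M-V/def2-TZVP on geometries from B3LYP-D3(BJ)/def2-SVP in the gas phase and a barrier is counted from the complex of the two partners. The calculation arrives at a barrier of 14.5 kcal/mol above the complex of the two partners, in electronic energy at ωB97M-V/def2-TZVP//B3LYP-D3(BJ)/def2-SVP in the gas phase. The blind forecast of 18.0 kcal/mol for the barrier in electronic energy above the complex of the two partners at ωB97M-V/def2-TZVP//B3LYP-D3(BJ)/def2-SVP in the gas phase came out 3.5 kcal/mol too high.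

That figure is only the starting point, since a chemist can quote the same saddle point in several kinds of energy. With zero-point energy included, the step has a barrier of 14.8 kcal/mol above the complex of the two partners, in electronic energy with zero-point energy at ωB97M-V/def2-TZVP//B3LYP-D3(BJ)/def2-SVP in the gas phase.

The enthalpy of activation is the heat that must go in to take the complex to the saddle point, with zero-point and thermal motion counted. Here that quantity appears as a barrier of 13.9 kcal/mol above the complex of the two partners, in enthalpy at ωB97M-V/def2-TZVP//B3LYP-D3(BJ)/def2-SVP in the gas phase.

Free energy comes next, as a barrier of 17.5 kcal/mol above the complex of the two partners, in free energy (harmonic, 1 atm) at ωB97M-V/def2-TZVP//B3LYP-D3(BJ)/def2-SVP in the gas phase. The same comparison on the geometry's own level gives this: going from electronic energy to free energy (harmonic, 1 atm) at B3LYP-D3(BJ)/def2-SVP in the gas phase raises the barrier, counted from the complex of the two partners, by 3.0 kcal/mol. Treating the low modes differently leads to a barrier of 16.1 kcal/mol above the complex of the two partners, in free energy (low modes after Grimme, 1 atm) at ωB97M-V/def2-TZVP//B3LYP-D3(BJ)/def2-SVP in the gas phase. The last choice is the standard state, which gives a barrier of 17.5 kcal/mol above the complex of the two partners, in free energy (harmonic, 1 M) at ωB97M-V/def2-TZVP//B3LYP-D3(BJ)/def2-SVP in the gas phase and a barrier of 16.1 kcal/mol above the complex of the two partners, in free energy (low modes after Grimme, 1 M) at ωB97M-V/def2-TZVP//B3LYP-D3(BJ)/def2-SVP in the gas phase.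

Now hold the structures still and change the method. Keeping the structures of the saddle point and of the minima on both sides as B3LYP-D3(BJ)/def2-SVP gave them, the barrier in electronic energy above the complex of the two partners in the gas phase is 11.9 kcal/mol at B3LYP-D3(BJ)/def2-SVP, 11.3 kcal/mol at B3LYP-D3(BJ)/6-31G(d), 14.2 kcal/mol at M06-2X/6-311+G(d,p), 15.3 kcal/mol at M06-2X/def2-TZVP and 14.5 kcal/mol at ωB97M-V/def2-TZVP. Each method can also be set against the one that made the geometries. Going from B3LYP-D3(BJ)/def2-SVP to B3LYP-D3(BJ)/6-31G(d)//B3LYP-D3(BJ)/def2-SVP, in electronic energy in the gas phase, moves the barrier, counted from the complex of the two partners, by 0.6 kcal/mol: the two values count as about the same. Going from B3LYP-D3(BJ)/def2-SVP to M06-2X/6-311+G(d,p)//B3LYP-D3(BJ)/def2-SVP, in electronic energy in the gas phase, raises the barrier, counted from the complex of the two partners, by 2.3 kcal/mol. Going from B3LYP-D3(BJ)/def2-SVP to M06-2X/def2-TZVP//B3LYP-D3(BJ)/def2-SVP, in electronic energy in the gas phase, raises the barrier, counted from the complex of the two partners, by 3.4 kcal/mol.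

Last comes the surrounding medium, with two solvents and two continuum treatments of each. The barrier, counted from the complex of the two partners, moves by 0.6 kcal/mol on the way from the gas phase into a conductor-like polarizable continuum model of toluene, at B3LYP-D3(BJ)/def2-SVP, in electronic energy: the two values count as about the same. The barrier, counted from the complex of the two partners, moves by 0.7 kcal/mol on the way from the gas phase into the SMD (solvation model based on density) continuum model of toluene, at B3LYP-D3(BJ)/def2-SVP, in electronic energy: the two values count as about the same. For the second solvent, the barrier, counted from the complex of the two partners, rises by 1.2 kcal/mol on the way from the gas phase into a conductor-like polarizable continuum model of acetonitrile, at B3LYP-D3(BJ)/def2-SVP, in electronic energy. The barrier, counted from the complex of the two partners, rises by 1.2 kcal/mol on the way from the gas phase into the SMD (solvation model based on density) continuum model of acetonitrile, at B3LYP-D3(BJ)/def2-SVP, in electronic energy.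

The step ends with a reaction energy that comes to -53.4 kcal/mol between the minima at the two ends of the path, in electronic energy at B3LYP-D3(BJ)/def2-SVP in the gas phase. The path also has a reaction energy that comes to -56.1 kcal/mol between the minima at the two ends of the path, in electronic energy at ωB97M-V/def2-TZVP//B3LYP-D3(BJ)/def2-SVP in the gas phase. The blind forecast of -46.0 kcal/mol for the reaction energy in electronic energy between the minima at the two ends of the path at ωB97M-V/def2-TZVP//B3LYP-D3(BJ)/def2-SVP in the gas phase came out 10.1 kcal/mol too high.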